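Look at what sits on the reacting atoms before anything else. In `CC(=O)[N-:3]/[N+:8](C)=[N:9]/C` the chain of three nitrogens carries an acetyl group on N3, which also has the formal negative charge. N8, in the middle, has a methyl group and the formal positive charge, and N9, at the other end, has a methyl group and a double bond to N8. In `C1CC1[CH:4]=[CH2:5]` C4 carries the cyclopropyl group, and C5 is a methylene end.

The product as drawn is `CC(=O)[N:3]1[N:8](C)[N:9](C)[C@@H:4](C2CC2)[CH2:5]1`. N9 is now bonded to C4, the carbon with the cyclopropyl group, and N3 to the methylene carbon C5, so two bonds form and a five-membered ring closes. C4-C5 drops to a single bond. N9-N8 drops to a single bond too. The formal charges on N3 and N8 are gone, the acetyl and cyclopropyl groups come through untouched, and C4 is drawn as a stereocentre. The step drawn here, read from left to right, is a 1,3-dipolar cycloaddition of an azimine to an alkene.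

What barrier does this step have, and how much of that number belongs to the level chosen? What does each change of level do to it, with the structures left alone? And where does the reaction energy land at each level?

The saddle point and the minima on both sides were optimised at B3LYP-D3(BJ)/def2-SVP. At that saddle point the reacting atoms form a ring of five atoms, and the arrangement, with cyclopropyl as the reference group, is exo. The other three levels are single points on those same structures: M06-2X/6-31G(d), ωB97X-D/def2-SVP and ωB97X-D/def2-TZVP. What follows is electronic energy at B3LYP-D3(BJ)/def2-SVP in the gas phase wherever nothing else is named, with each barrier counted from the separated molecules.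

Start with the first of the three, where in electronic energy in the gas phase, the change from B3LYP-D3(BJ)/def2-SVP to M06-2X/6-31G(d)//B3LYP-D3(BJ)/def2-SVP raises the barrier, counted from the separated molecules, by 2.7 kcal/mol. Now the second: in electronic energy in the gas phase, the change from B3LYP-D3(BJ)/def2-SVP to ωB97X-D/def2-SVP//B3LYP-D3(BJ)/def2-SVP raises the barrier, counted from the separated molecules, by 3.0 kcal/mol. The third has the same functional as the second and a different basis set, and here in electronic energy in the gas phase, the change from B3LYP-D3(BJ)/def2-SVP to ωB97X-D/def2-TZVP//B3LYP-D3(BJ)/def2-SVP raises the barrier, counted from the separated molecules, by 8.5 kcal/mol.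

With the shifts in hand, the barriers themselves come in the same order. Keeping the structures of the saddle point and of the minima on both sides as B3LYP-D3(BJ)/def2-SVP gave them, the barrier in electronic energy above the separated molecules in the gas phase is 2.1 kcal/mol at B3LYP-D3(BJ)/def2-SVP, 4.8 kcal/mol at M06-2X/6-31G(d), 5.1 kcal/mol at ωB97X-D/def2-SVP and 10.7 kcal/mol at ωB97X-D/def2-TZVP.

And the product end of the step? The calculation assigns it a -48.2 kcal/mol reaction energy in electronic energy between the separate, relaxed molecules of the two sides at B3LYP-D3(BJ)/def2-SVP in the gas phase. Single points at the next two levels give a -55.5 kcal/mol reaction energy in electronic energy between the separate, relaxed molecules of the two sides at M06-2X/6-31G(d)//B3LYP-D3(BJ)/def2-SVP in the gas phase and a -57.7 kcal/mol reaction energy in electronic energy between the separate, relaxed molecules of the two sides at ωB97X-D/def2-SVP//B3LYP-D3(BJ)/def2-SVP in the gas phase. The last of the three comes in with a -48.4 kcal/mol reaction energy in electronic energy between the separate, relaxed molecules of the two sides at ωB97X-D/def2-TZVP//B3LYP-D3(BJ)/def2-SVP in the gas phase.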